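Which atoms react in this step, and what can be said of its barrier?

Start with the groups at the reacting atoms in `c1ccc([N-:4][N+:9]#[CH:1])cc1.C[C:8](C)=[CH2:2]>>C[C:8]1(C)[CH:1]=[N:9][N:4](c2ccccc2)[CH2:2]1`. A phenyl group sits on N4, one hydrogen on C1, two methyl groups on C8, and two hydrogens on C2. The step drawn here, read from left to right, is a 1,3-dipolar cycloaddition of a nitrile imine to an alkene.

One molecule, `c1ccc([N-:4][N+:9]#[CH:1])cc1`, is a chain of three atoms, C1, N9 and N4, with a triple bond between C1 and N9, a formal positive charge on N9 and a formal negative charge on N4. The other, `C[C:8](C)=[CH2:2]`, is isobutene, whose double bond joins C8 to C2. The new bond C1-C8 forms between the carbon end of the chain and the alkene carbon that carries the methyl groups. The new bond N4-C2 forms between the nitrogen end of the chain and the methylene end of the alkene. C1-N9 drops to a double bond. C8-C2 drops to a single bond. The product, `C[C:8]1(C)[CH:1]=[N:9][N:4](c2ccccc2)[CH2:2]1`, is a ring and carries no formal charge.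

The zero of every barrier is the separated molecules; every barrier here is an electronic energy at B3LYP-D3(BJ)/def2-SVP; no structure was relaxed in a solvent model: each such model acts on the gas-phase geometries as they are. This step's barrier stands at 6.6 kcal/mol in the gas phase and at 7.6 kcal/mol in a conductor-like polarizable continuum model of toluene; that makes a shift of +1.0 kcal/mol. Looking at all 217 counted steps of this class, the shifts centre on a median of +1.2 kcal/mol, with eight of ten inside +0.8 kcal/mol to +1.7 kcal/mol; this step is one of the counted; it lies within that span. Turning to a further step of this class, the class's rule gives that step's barrier in the conductor-like model of toluene as the one in the gas phase plus 1.2 kcal/mol, in most cases within 0.5 kcal/mol (so far does the span reach from its median); such a margin leaves the continuum model's own error aside. With this step's own numbers the rule reads 6.6 kcal/mol plus 1.2 kcal/mol, or 7.8 kcal/mol, while the conductor-like model of toluene gives 7.6 kcal/mol, a distance of 0.2 kcal/mol, inside the margin; with nothing added the gap would be 1.0 kcal/mol.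

How often such an estimate holds was counted on some computed cases of the class; for further cases it may hold less often.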